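Notes to self, the lactone step as drawn: `O=[C:3]1[CH2:5][CH:4]=[CH:2][C@H:1](Cc2ccccc2)[O:7]1>>O=[C:3]=[O:7].c1ccc(C/[CH:1]=[CH:2]\[CH:4]=[CH2:5])cc1`.

C1 carries the benzyl group, one hydrogen and the ring oxygen O7. O7 is the single-bonded oxygen of the ester group, and C3 is the carbonyl carbon of that group, with an exocyclic oxygen that bears no label. C5 is a methylene next to C3. C4 and C2 are the two carbons of the ring alkene, C4 joined to C5 and C2 joined to C1. Going round, C1, C2, C4, C5, C3 and O7 make a six-membered ring, and C1 is its one stereocentre. The phenyl ring is attached to C1 through a methylene, so none of its carbons is a labelled atom.

Now the right-hand side. C3 leaves with both of its oxygens as carbon dioxide, and the other product is a diene with the benzyl group on C1. Two bonds of the ring have to go: C5-C3 breaks and C1-O7 breaks. No bond forms between atoms that were unbonded. C5-C4 rises to a double bond, C2-C1 rises to a double bond, and O7-C3 rises to a double bond. C4-C2 drops to a single bond, so the alkene of the ring ends up as the central single bond of the diene. No hydrogen changes its atom: C5 keeps two and becomes the methylene end of the diene. C1 keeps its one hydrogen and is no longer a stereocentre. The C2-C1 double bond of the product is drawn Z, with the benzyl group and C4 on the same side.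

So how high is the saddle point between this lactone and its two products?

Each number in a solvent rests on single points at the gas-phase geometries, in electronic energy at B3LYP-D3(BJ)/def2-SVP, and is set against the gas phase; the barrier is counted from the minimum at the reactant end of the path; up to 0.5 kcal/mol counts as about the same.

For this splitting of the ring, the calculation finds a barrier of 43.0 kcal/mol in the gas phase.

For acetonitrile, the conductor-like model lowers the barrier by 2.4 kcal/mol; SMD lowers it by 1.9 kcal/mol.

For toluene, the conductor-like model lowers the barrier by 1.2 kcal/mol; SMD lowers it by 0.8 kcal/mol.

In the conductor-like model the barrier comes out 1.2 kcal/mol lower in acetonitrile than in toluene.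

Charges are IAO charges.

The labelled atoms are the six ring atoms as drawn, C1, C2, C4, C5, C3 and O7: at them C5-C3 and C1-O7 break, C5-C4, C2-C1 and O7-C3 rise to double bonds, and C4-C2 drops to a single bond.

Signs aside, the labelled atoms bear about as much charge at the transition state as at the reactant end of the path.

In every 100 steps computed alike whose labelled atoms bear about as much charge, signs aside, at the transition state, acetonitrile in the conductor-like model lowers the barrier in 47, raises it in 18 and leaves it about the same in 35: this step belongs to the 47 with the lower barrier; in SMD acetonitrile lowers this step's barrier.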